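`N#CC[C:3]#[N+:7][S-:5].CO/[CH:1]=[CH:2]/C=O`

The question is what the exchange of the methoxy group on C1 for a 2-furyl group does to the addition of `N#CC[C:3]#[N+:7][S-:5]` across the carbon-carbon double bond of `CO/[CH:1]=[CH:2]/C=O` and of `O=C/C=C/c1ccco1`, and what differs at the transition state.

As drawn, C1 and C2 are the two alkene carbons. C1 carries the group that varies, and C2 carries the aldehyde group in both members. In the shared partner, C3 bears the cyanomethyl group and N7 joins C3 to S5. C3-C1 forms and S5-C2 forms, C3-N7 drops to a double bond, and C1-C2 drops to a single bond. The varied group therefore sits directly on an atom that gains a bond.

The forecaster reasoned that both groups would donate into the alkene to very different degrees. The methoxy group was expected to stabilise the reactant by passing oxygen lone-pair density through the alkene into the carbonyl and to blunt the electrophilicity of C1. The forecaster argued that this stabilisation would be paid back at the transition state. The 2-furyl ring was expected to donate much more weakly and to spread developing charge over its own pi system. The forecaster concluded that the 2-furyl member would have the clearly lower barrier.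

Energies are given in electronic energy at ωB97M-V/def2-TZVP//B3LYP-D3(BJ)/def2-SVP in the gas phase, unless something else is named, and a barrier is counted from the separated molecules. On the ranking of the two members, the blind forecast that the 2-furyl member would have the lower barrier holds: the barrier in electronic energy above the separated molecules at ωB97M-V/def2-TZVP//B3LYP-D3(BJ)/def2-SVP in the gas phase for the 2-furyl member, 3.3 kcal/mol, is lower than that for the methoxy member, 7.9 kcal/mol. The blind forecast of 2.5 kcal/mol for the gap by which the 2-furyl member would lie below the other, both barriers taken in electronic energy above the separated molecules at ωB97M-V/def2-TZVP//B3LYP-D3(BJ)/def2-SVP in the gas phase, came out 2.1 kcal/mol too small. In the calculation, the barrier in electronic energy above the separated molecules at ωB97M-V/def2-TZVP//B3LYP-D3(BJ)/def2-SVP in the gas phase of the methoxy member lies 4.6 kcal/mol above that of the 2-furyl member. In addition, the barrier in electronic energy above the separated molecules at B3LYP-D3(BJ)/def2-SVP in the gas phase for the 2-furyl member, -1.1 kcal/mol, is lower than that for the methoxy member, 2.4 kcal/mol.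

Now the two transition states. The varied group stands on C1. The next bond to ask about is C3-C1, and then S5-C2. By bond order is meant the Wiberg bond order in the IAO basis, by charge the IAO charge, at B3LYP-D3(BJ)/def2-SVP. How far have these two bonds come, and what sits on C3 and S5? The two members are about the same in the share of its change in bond order that C3-C1 has made, the share of its change in bond order that S5-C2 has made, the charge on C3 and the charge on S5, all at the transition state. The transition state is early in both members. As for the products, the reaction energy in electronic energy between the separate, relaxed molecules of the two sides at ωB97M-V/def2-TZVP//B3LYP-D3(BJ)/def2-SVP in the gas phase for the 2-furyl member, -52.0 kcal/mol, is lower than that for the methoxy member, -47.4 kcal/mol.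

The charges on the two alkene carbons remain. On C1, the atom that carries the varied group, the charge on C1 at the transition state of the 2-furyl member, -0.14 e, is more negative than that at the transition state of the methoxy member, 0.07 e. On its neighbour, which carries the aldehyde group, the charge on C2 at the transition state of the methoxy member, -0.25 e, is more negative than that at the transition state of the 2-furyl member, -0.19 e.

Does the barrier go with the charge on C2 in this pair?

In this pair the lower barrier in electronic energy above the separated molecules at ωB97M-V/def2-TZVP//B3LYP-D3(BJ)/def2-SVP in the gas phase goes with the less negative charge on C2 at the transition state.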